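Start with the groups on the reacting atoms, which you can read straight off `CO[C:2]1=[CH:8][CH:6]=[CH:7]CC1.N#C[C:5]#[CH:4]>>CO[C@:2]12CC[C@H:7]([CH:6]=[CH:8]1)[CH:4]=[C:5]2C#N`: a methoxy group on C2, a hydrogen on C7, a hydrogen on C4, a cyano group on C5. As drawn, from left to right, this step is a Diels-Alder reaction with an alkyne as the dienophile. What is the molecule on the left? It is `CO[C:2]1=[CH:8][CH:6]=[CH:7]CC1`, a six-membered carbon ring with one double bond between C2 and C8 and another between C6 and C7. These four carbons are the diene, with C2 and C7 as its ends, and the other two ring atoms are methylene groups. And its partner? You have `[CH:4]#[C:5]C#N`, a short open chain in which a triple bond joins C4 to C5. What is new on the product side? Two bonds form: C2-C5 and C7-C4. Which bonds are gone? None breaks outright. C2-C8 drops to a single bond, C6-C7 drops to a single bond, and C8-C6 rises to a double bond. C5-C4, a triple bond in the partner, is a double bond in the product. What do you have in the end? The product `CO[C@:2]12[CH:8]=[CH:6][C@H:7]([CH:4]=[C:5]1C#N)CC2` is bicyclic: three two-carbon bridges join C2 to C7, one of them the pair of methylene groups, one C8-C6 and one C5-C4.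

The energies are electronic, in the gas phase; one set of geometries, optimised at B3LYP-D3(BJ)/def2-SVP, serves both levels; a reaction energy is the difference between the separate, relaxed molecules of the two sides. At B3LYP/def2-SVP this step's reaction energy is -37.5 kcal/mol; at B3LYP-D3(BJ)/def2-SVP it is -46.8 kcal/mol; the shift is -9.3 kcal/mol. Within the class, over 393 counted steps, the same change of level shifts the reaction energy by -9.3 kcal/mol in the median, by -11.8 kcal/mol to -7.0 kcal/mol in eight of ten; among those counted, this step lies inside that span. On a further step of the class, the class's rule gives that step's reaction energy at B3LYP-D3(BJ)/def2-SVP as the one at B3LYP/def2-SVP less 9.3 kcal/mol; 2.5 kcal/mol is the margin (how far that span reaches from its median); the margin tells how well the one level can stand in for the other in this class, not how accurate either is. Worked on this step, -37.5 kcal/mol less 9.3 kcal/mol makes -46.8 kcal/mol: the value at B3LYP-D3(BJ)/def2-SVP, to the tenth; if the 9.3 kcal/mol is left out, the gap comes to 9.3 kcal/mol.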